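In `O=c1o[cH:7][cH:8][cH:2][c:5]1Cl`, C7 carries a hydrogen and is bonded to the ring oxygen, and C5 carries the chlorine and is bonded to the carbonyl carbon. C7 and C5 are joined through C8 and C2 on one side and through the ring oxygen and the carbonyl carbon on the other. In `c1csc([C:1]#[CH:4])c1`, C4 is the terminal alkyne carbon with its hydrogen, and C1 carries the thienyl ring. The product as drawn is `O=C1O[C@@H:7]2[CH:8]=[CH:2][C@@:5]1(Cl)[C:1](c1cccs1)=[CH:4]2`. As drawn, from left to right, this step is a Diels-Alder reaction of a 2-pyrone with an alkyne. Two bonds form, C5-C1 and C7-C4, and C2-C8 rises to a double bond in the drawn product, while C1-C4 drops from a triple to a double bond and C7-C8 and C2-C5 drop to single bonds.

From the structures one would expect C7-C4 to change before C5-C1. The forecaster reasoned that C7 and C4 made the easier contact, with only hydrogen on each. It reasoned, mistakenly, that the oxygen beside C7 made that carbon the electron-rich end of the ring, when in fact that oxygen donates toward C8 and C5, and C7 is the electron-poor end of the diene. It also reasoned that the thienyl group pushed density toward C4. The new bond at C5 was expected to lag, since C5 would become a fully substituted centre. The forecaster pictured a single stage with no intermediate. The barrier should be raised by the sluggishness of alkynes as partners and by the delocalization that the ring would give up. The forecaster judged the reaction to be only moderately exothermic. It reasoned that the delocalized ring would resist early distortion, so the transition state should sit midway along the path.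

The level is B3LYP-D3(BJ)/def2-SVP in the gas phase and the energies are given in electronic energy, unless something else is named; a barrier is counted from the complex of the two partners. By bond order is meant the Wiberg bond order in the IAO basis.

Where does the transition state lie? The transition state comes at 25% of the stretch of the path in which the bonds change. The atoms to look at there are C5, C1, C7 and C4: 25% into the stretch of the path in which the bonds change, the electronic energy at B3LYP-D3(BJ)/def2-SVP in the gas phase stands at 21.0 kcal/mol above the complex of the two partners; C5-C1 is 2.83 Å long (bond order 0.12), C7-C4 is 1.94 Å long (0.49). How far have the bond changes come at this saddle point? The blind forecast that the transition state would be central does not hold: judged by how far the bond changes have come at the transition state, 31% on average (under 40% early, over 60% late), the transition state is early; the per cent of the stretch says where it lies on the way, which is another measure.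

Do C7-C4 and C5-C1 change together or one after the other? The blind forecast that C7-C4 would change before C5-C1 along the path holds: along the path C7-C4 changes before C5-C1. In the calculation, C7-C4 reaches half of its change at 26% of the stretch of the path in which the bonds change, and C5-C1 reaches half of its change at 69% of that stretch. The blind forecast that the path would run in one stage holds: the path has a single stage.

C5 and C1 remain the atoms to watch on the descent: 99% into the stretch of the path in which the bonds change, the electronic energy at B3LYP-D3(BJ)/def2-SVP in the gas phase stands at 12.3 kcal/mol below the complex of the two partners; C5-C1 is 1.64 Å long (bond order 0.87), C7-C4 is 1.53 Å long (0.99). The point at 99% of that stretch is not the path's end: its energy stands 12.7 kcal/mol above the minimum at the product end of the path. The calculation gives a reaction energy in electronic energy between the minima at the two ends of the path at B3LYP-D3(BJ)/def2-SVP in the gas phase that comes to -25.0 kcal/mol.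

How high is the climb from the complex? It comes out as a barrier in electronic energy above the complex of the two partners at ωB97M-V/def2-TZVP//B3LYP-D3(BJ)/def2-SVP in the gas phase that comes to 27.2 kcal/mol. The path itself has a barrier in electronic energy above the complex of the two partners at B3LYP-D3(BJ)/def2-SVP in the gas phase that comes to 21.0 kcal/mol. The blind forecast of 27.0 kcal/mol for the barrier in electronic energy above the complex of the two partners at B3LYP-D3(BJ)/def2-SVP in the gas phase lies 6.0 kcal/mol over the calculated value.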